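`COC(=O)C[C:3]#[N+:4][S-:1].C1CC1[CH:5]=[CH2:9]>>COC(=O)C[C:3]1=[N:4][S:1][CH2:9][C@@H:5]1C1CC1`

`COC(=O)C[C:3]#[N+:4][S-:1].C[Se][CH:5]=[CH2:9]>>COC(=O)C[C:3]1=[N:4][S:1][CH2:9][C@H:5]1[Se]C`

The pair shown is made of two reactions of a single class: from left to right as drawn, a 1,3-dipolar cycloaddition of a nitrile sulfide to an alkene each time.

Both the cyclopropyl member and the methylseleno member start from one and the same nitrile sulfide, in which a methyl ester is linked through a methylene carbon to C3, C3 carries a triple bond to N4, and N4 is bonded to S1; N4 bears a formal positive charge and S1 a formal negative charge. Its partner on the left-hand side is in each case a monosubstituted alkene with the double bond C5-C9, where C9 is the terminal methylene carbon and C5 carries the substituent. The right-hand side of each reaction is a single molecule with a neutral five-membered ring made of C3, N4, S1, C9 and C5. Two bonds form, C3-C5 and S1-C9. C5-C9 drops to a single bond, and C3-N4, triple on the left-hand side, is drawn double on the right-hand side. The one group that is changed is the substituent on C5: a cyclopropyl ring in the cyclopropyl member, bonded through one of its carbons, and a methylseleno group in the methylseleno member, bonded through selenium. On each side this group stands directly on an atom whose bonds change: the alkene carbon C5 on the left, the ring carbon C5, bonded to C3 and C9, on the right.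

A reaction energy is, for both members, the difference between the separate, relaxed molecules of the two sides, left-hand side subtracted from right-hand side; in the solvent model no structure is relaxed again: reactants and products stand as optimised in the gas phase; a difference of 1.0 kcal/mol or less is too close to call; above that, the lower reaction energy is the more negative or less positive one; only the medium changes; the reaction energies stay electronic and at B3LYP-D3(BJ)/def2-SVP. For the reaction energy in the gas phase the calculation returns -47.7 kcal/mol for the cyclopropyl member and -50.8 kcal/mol for the methylseleno member, so that the methylseleno member lies 3.1 kcal/mol lower. The cyclopropyl member's reaction energy in a conductor-like polarizable continuum model of acetonitrile amounts to -43.6 kcal/mol, the methylseleno member's to -46.0 kcal/mol; the methylseleno member's reaction energy is the lower of the two, by 2.4 kcal/mol. The methylseleno member's reaction energy less the cyclopropyl member's equals the energy of an exchange on paper, in which the methylseleno member's reaction runs forwards and the cyclopropyl member's backwards. As the medium changes, the cyclopropyl member's reaction energy shifts by +4.1 kcal/mol, the methylseleno member's by +4.8 kcal/mol; the difference reads -3.1 kcal/mol in the gas phase and -2.4 kcal/mol in the conductor-like model of acetonitrile and so changes by 0.7 kcal/mol. For this class the count runs over 1,131 pairs, which draw on 621 reactions: the median sizes are 2.7 kcal/mol for the shift of a reaction energy and 0.8 kcal/mol for the change of a difference; in eight pairs out of ten the change stays at 1.6 kcal/mol or less; of 879 pairs with a lower member in the gas phase, that member is still the lower in the conductor-like model of acetonitrile in 811, the other one in 2, and the call is too close in 66; that count includes this pair. For a pair of the class that was not counted, take the difference in the conductor-like model of acetonitrile to be its value in the gas phase: within 1.6 kcal/mol of that value eight times out of ten; the ranking is kept in 811 of 879 ranked pairs; the 0.8 kcal/mol of a difference compares with 2.7 kcal/mol for a reaction energy on its own: at least double; what is measured is the change of medium, not the error of the continuum model. This pair: a change of 0.7 kcal/mol in the difference, within the 1.6 kcal/mol that covers eight pairs in ten; the methylseleno member stays the lower member, in the gas phase and in the conductor-like model of acetonitrile.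

How often such an estimate holds was counted on some computed cases of the class; for further cases it may hold less often.

With the geometries unchanged, a better level, ωB97M-V/def2-TZVP, gives gas-phase reaction energies of -54.8 kcal/mol for the cyclopropyl member and -56.8 kcal/mol for the methylseleno member.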